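Two rival paths leave from one and the same structure, `CO[CH2:1][C:6]1([N+:11](=[O:10])[O-:3])CCC[CH2:7]1`. It is a five-membered carbon ring in which a single ring carbon bears both a nitro group and a methoxymethyl arm. That carbon is C6 on both paths, and the nitro nitrogen attached to it is N11. The drawings show what the paths share: the C6-N11 bond breaks, the nitro oxygen O3 takes on a hydrogen, and the small molecule that leaves is `O=NO`. What differs is the source of that hydrogen, and with it the place of the new double bond.

The methylene hydrogen path is drawn as `COC[C:6]1([N+:11](=[O:10])[O-:3])CCC[CH2:7]1>>COC[C:6]1=[CH:7]CCC1.[N:11](=[O:10])[OH:3]`. Here H7 leaves the ring carbon C7: the H7-C7 bond breaks, the H7-O3 bond forms, and C7-C6 rises to a double bond inside the ring. The alkene of this path is `COCC1=CCCC1`. The arm hydrogen path is drawn as `CO[CH2:1][C:6]1([N+:11](=[O:10])[O-:3])CCCC1>>CO[CH:1]=[C:6]1CCCC1.[N:11](=[O:10])[OH:3]`. Here H1 leaves C1, the carbon of the arm that stands between C6 and the ether oxygen: the H1-C1 bond breaks, the H1-O3 bond forms, and C1-C6 rises to a double bond outside the ring. The alkene of this path is `COC=C1CCCC1`.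

Throughout, by bond order is meant the Wiberg bond order in the IAO basis, by charge the IAO charge, at B3LYP-D3(BJ)/def2-SVP. Three questions stand open. How far has each changing bond come at each transition state? How high is each barrier? Where do the two transition states differ?

Take H7 on its way from C7 to O3. H7-C7 stands at 56% of its change in bond order at the transition state of the methylene hydrogen path, and H7-O3 stands at 56% of its change in bond order. Now take H1 on its way from C1 to O3. H1-C1 stands at 50% of its change in bond order at the transition state of the arm hydrogen path, and H1-O3 stands at 45% of its change in bond order.

The heights of the two transition states come next. Unless something else is named, an energy here is an electronic energy at ωB97M-V/def2-TZVP on geometries from B3LYP-D3(BJ)/def2-SVP in the gas phase and a barrier is counted from the reactant at its lowest located minimum. Going from the methylene hydrogen path to the arm hydrogen path raises the barrier in electronic energy above the reactant at its lowest located minimum at ωB97M-V/def2-TZVP//B3LYP-D3(BJ)/def2-SVP in the gas phase by 3.3 kcal/mol, from 43.9 kcal/mol to 47.2 kcal/mol. Set side by side, the methylene hydrogen path is favoured over the arm hydrogen path, of the paths computed.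

What separates the two transition states? The two paths are about the same in the share of its change in bond order that C6-N11 has made, the charge on C6 and the charge on O3, all at the transition state. The atoms that differ between the paths are the carbon giving up the hydrogen and the hydrogen itself. The carbon has a charge of -0.29 e on C7 at the transition state of the methylene hydrogen path, beside a charge of -0.09 e on C1 at the transition state of the arm hydrogen path. The hydrogen in transit has a charge of 0.28 e on H7 at the transition state of the methylene hydrogen path, beside a charge of 0.26 e on H1 at the transition state of the arm hydrogen path. For N11, common to both paths, the charge on N11 at the transition state of the methylene hydrogen path, 0.27 e, is more positive than that at the transition state of the arm hydrogen path, 0.24 e.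

Within each transition state, how do the changing bonds stand against one another? At the transition state of the methylene hydrogen path, H7-C7 and H7-O3 are about equally far along, and at the transition state of the methylene hydrogen path, C6-N11 is further along than H7-C7. At the transition state of the arm hydrogen path, H1-C1 and H1-O3 are about equally far along, and at the transition state of the arm hydrogen path, C6-N11 is further along than H1-C1.

The separated products of each path can be set beside each other as well. The reaction energy in electronic energy between the separate, relaxed molecules of the two sides at ωB97M-V/def2-TZVP//B3LYP-D3(BJ)/def2-SVP in the gas phase on the arm hydrogen path, 20.4 kcal/mol, is lower than that on the methylene hydrogen path, 21.6 kcal/mol. One comparison of the barriers remains. The barrier in electronic energy above the reactant at its lowest located minimum at B3LYP-D3(BJ)/def2-SVP in the gas phase on the methylene hydrogen path, 40.9 kcal/mol, is lower than that on the arm hydrogen path, 43.1 kcal/mol.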